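How high is the barrier of this step, `[H]/N=[C:9](\C(=C)N)[C:1]#[N:7]>>[H]/N=[C:9](\C(=C)N)[N+:7]#[C-:1]`, and what margin do I keep on a further step of its class?

C9-N7 is the bond to be made and C9-C1 the bond to be broken. A class here gathers steps in which the same bonds change; in this step a carbon-nitrogen bond forms and a carbon-carbon bond breaks; its fellow members are steps that start from one molecule, from two public data sets, recomputed here. The class takes in which changing bonds share an atom and leaves out all else in a structure; in size the members go up to 10 non-hydrogen atoms.

Let us read the reactant from C9 outward. This open-chain molecule has seven non-hydrogen atoms, and C9 carries three substituents. A double bond joins it to an imine nitrogen, which bears one hydrogen. A single bond joins it to a second carbon, which bears an amino group and a double bond to a methylene end. The third substituent is the cyano group, attached through C1, with C1 triple-bonded to N7 and N7 as the terminal atom. In the reactant N7 stands two bonds away from C9, with C1 between them. C9 is the atom shared by the two changing bonds, and C1 and N7 exchange their places on it. The product has the new C9-N7 bond, and C9-C1 is lost: C9 now bears N7 where it bore C1. N7 carries a formal positive charge and a triple bond to C1, and C1, with a formal negative charge, is the terminal atom of an isocyano group.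

One level throughout, B3LYP-D3(BJ)/def2-SVP, geometries and harmonic frequencies included; 298.15 K, an ideal gas at 1 atm; in this class one molecule passes through the saddle point; each barrier is taken from the minimum at the reactant end of the path. The Gibbs free energy of activation is the electronic barrier plus the changes in zero-point energy and thermal enthalpy, plus the entropy term, which is minus the temperature times the change in entropy. This step has an electronic barrier of 56.9 kcal/mol; in free energy it stands at 55.1 kcal/mol: a correction of -1.8 kcal/mol. The class is counted over 250 steps: their median correction is -2.0 kcal/mol, and four in five of them fall between -3.3 kcal/mol and -1.3 kcal/mol; the step told here lies inside that range. With 2.0 kcal/mol taken off, the electronic barrier met the barrier in free energy within 1.3 kcal/mol in at least four of five counted steps; the same serves for a further step of the class. For this step the median correction gives 54.9 kcal/mol, the computed barrier 55.1 kcal/mol: a gap of 0.2 kcal/mol, inside the margin.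

How often such an estimate holds was counted on some computed cases of the class; for further cases it may hold less often.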